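`Clc1ccccc1[C:1]1=[CH:9][CH2:3]O[CH2:6]1>>Clc1ccccc1-[c:1]1[cH:9][cH:3]o[cH:6]1.[H][H]`

`COc1cccc([C:1]2=[CH:9][CH2:3]O[CH2:6]2)c1>>COc1cccc(-[c:1]2[cH:9][cH:3]o[cH:6]2)c1.[H][H]`

One class holds both reactions shown: taken from left to right as drawn, either one is a loss of dihydrogen from a five-membered ring (a 1,4-elimination across the ring).

Common to the 2-chlorophenyl member and the 3-methoxyphenyl member, written in that order, is the ring that reacts. On the left-hand side of each stands a five-membered ring of four carbons and one oxygen, with C6 and C3 as the two methylene carbons joined to the oxygen, C1 and C9 as the carbons of the double bond, and an aryl group on C1. On the right-hand side of each stand two molecules: a furan ring with that aryl group on C1, and dihydrogen. The H3-H6 bond forms, while H3-C3 and C6-H6 are lost. With the furan ring written in localised double bonds, C3-C9 rises to a double bond, C1-C6 rises to a double bond and C9-C1 drops to a single bond. The one group that is changed is the aryl group: 2-chlorophenyl in one member, 3-methoxyphenyl in the other. On each side it sits on C1, an atom whose bonds change, next to C6 and C9 and further off from C3. Within the group, the chlorine stands on the ring carbon adjacent to the carbon bonded to C1; the methoxy group stands one ring position further along.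

The reaction energies compared are electronic ones, for the gas phase; at neither level is a structure relaxed again: reactants and products stand as optimised at B3LYP-D3(BJ)/def2-SVP; right-hand side less left-hand side, taken between the separate, relaxed molecules of the two sides: that is either member's reaction energy; a difference of 1.0 kcal/mol or less is too close to call; above that, the lower reaction energy is the more negative or less positive one.

The reaction energies at B3LYP-D3(BJ)/def2-SVP are 12.8 kcal/mol (the 2-chlorophenyl member) and 13.8 kcal/mol (the 3-methoxyphenyl member): a difference of 1.0 kcal/mol, too close to call.

At ωB97M-V/def2-TZVP the 2-chlorophenyl member shows a reaction energy of 13.8 kcal/mol, the 3-methoxyphenyl member one of 14.9 kcal/mol; the 2-chlorophenyl member's reaction energy is the lower of the two, by 1.1 kcal/mol.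

The difference, the 3-methoxyphenyl member's reaction energy less the 2-chlorophenyl member's, is itself a reaction energy: that of a formal exchange, the 3-methoxyphenyl member's reaction run forwards and the 2-chlorophenyl member's run backwards.

As the level changes, the 2-chlorophenyl member's reaction energy shifts by +1.0 kcal/mol, the 3-methoxyphenyl member's by +1.1 kcal/mol; the difference was +1.0 kcal/mol and becomes +1.1 kcal/mol: a change of 0.1 kcal/mol.

In this class, where 213 pairs of 178 reactions are counted, one reaction energy shifts by 1.5 kcal/mol and a pair's difference by 0.1 kcal/mol (median sizes); in eight pairs out of ten the difference changes by 0.3 kcal/mol at most; for the 88 pairs that can be ranked at B3LYP-D3(BJ)/def2-SVP, the ranking at ωB97M-V/def2-TZVP is the same in 83, reversed in none and too close to call in 5; this pair is one of the pairs counted for the class.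

Looking ahead to the next pair of this class, no correction is applied: the difference at B3LYP-D3(BJ)/def2-SVP is taken over at ωB97M-V/def2-TZVP, and eight times out of ten that misses by 0.3 kcal/mol or less; the lower member stays the lower in 83 of 88 pairs that can be ranked; a difference changes by 0.1 kcal/mol in the median, a reaction energy on its own shifts by 1.5 kcal/mol: at least twice as much; what is measured is the change of level, not the error of either level.

For this pair the rule is off by 0.1 kcal/mol, a miss within the 0.3 kcal/mol that covers eight pairs in ten; at B3LYP-D3(BJ)/def2-SVP no lower member can be named, while at ωB97M-V/def2-TZVP the 2-chlorophenyl member lies lower.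

How often such an estimate holds was counted on some computed cases of the class; for further cases it may hold less often.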